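On seeing `C=C/[C:2](C1CCC1)=[CH:6]\[CH:3]=[CH:5]/[CH3:1]>>C=C[C@H:2](C1CCC1)/[CH:6]=[CH:3]\[CH:5]=[CH2:1]`, the forecaster pictured a hydrogen travelling from the methyl carbon C1 to C2 with the double bonds sliding over by one position.

As drawn, from left to right, this step is a [1,5]-sigmatropic hydrogen shift.

What do the structures themselves show? Reading along the chain, C2 is joined to C6, C6 to C3, C3 to C5 and C5 to C1, so the hydrogen crosses the whole length of that chain. C2 is an alkene carbon on the left side of the arrow, and it carries a vinyl group and a cyclobutyl ring. The ring has four carbons and stays as drawn on both sides. H1-C1 breaks and H1-C2 forms. C6-C2 and C5-C3 drop to single bonds, and C1-C5 and C3-C6 rise to double bonds. On the right side of the arrow C2 is a saturated stereogenic carbon, and a diene runs from C6 to C1. Both sides hold three carbon-carbon double bonds.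

How high should the barrier be? The forecaster reasoned that the unsubstituted parent shift would be costly because the hydrogen must bridge two carbons in a bent geometry. The forecaster expected the vinyl group on C2 to lend the transition state some radical-like stabilization. That stabilization should lower the barrier relative to the parent.

Where should the hydrogen stand at the top of the path? The forecaster expected it roughly midway between C1 and C2. It reasoned that C2 would take the hydrogen late because that carbon is the more substituted one and carries the ring and the vinyl group. H1-C2 should therefore be a bit longer than H1-C1. The transition state as a whole should be central in character.

How do the two ends of the step compare in energy? Unless something else is named, an energy here is an electronic energy at ωB97M-V/def2-TZVP on geometries from B3LYP-D3(BJ)/def2-SVP in the gas phase and a barrier is counted from the reactant at its lowest located minimum. Here the calculation finds a 5.3 kcal/mol reaction energy between the reactant and the product, each at its lowest located minimum, in electronic energy at ωB97M-V/def2-TZVP//B3LYP-D3(BJ)/def2-SVP in the gas phase.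

How high is the climb to the transition state? The step comes out with a 43.3 kcal/mol barrier above the reactant at its lowest located minimum, in electronic energy at ωB97M-V/def2-TZVP//B3LYP-D3(BJ)/def2-SVP in the gas phase. The blind forecast of 33.0 kcal/mol for the barrier in electronic energy above the reactant at its lowest located minimum at ωB97M-V/def2-TZVP//B3LYP-D3(BJ)/def2-SVP in the gas phase was 10.3 kcal/mol too low.

Where does the hydrogen stand at the top? It begins on C1, with an H1-C1 distance of 1.10 Å at the reactant end of the path. The optimised saddle point has an H1-C1 distance of 1.44 Å at the transition state. The forecast of 1.40 Å for H1-C1 was 0.04 Å too short, which counts as a hit. On the side of the carbon that receives it, the same structure has an H1-C2 distance of 1.47 Å. The forecast of 1.46 Å for H1-C2 was 0.01 Å too short, which counts as a hit. The path ends with an H1-C2 distance of 1.11 Å at the product end of the path.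

What happens to the charges on the three atoms at the centre of the shift? The bond orders are of Wiberg's kind, in the IAO basis and the charges are IAO charges, at B3LYP-D3(BJ)/def2-SVP. For the hydrogen the calculation has 0.14 e on H1 at the reactant end of the path, then 0.13 e on H1 at the transition state. For the carbon it leaves there is -0.39 e on C1 at the reactant end of the path, then -0.34 e on C1 at the transition state. The carbon it reaches shows 0.00 e on C2 at the reactant end of the path, then -0.06 e on C2 at the transition state.

Does the path break up into separate events? The path runs in one stage, and along the path H1-C1 and H1-C2 change together.

What does the carbon chain look like at the top? Along the chain the saddle point has a bond order of 1.43 for C1-C5 at the transition state and a bond order of 1.54 for C3-C6. The same structure carries a bond order of 1.38 for C5-C3 and a bond order of 1.26 for C6-C2.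

How far have the two bonds to H1 come, and what kind of transition state is this? The computed structure has a bond order of 0.43 for H1-C2 and a bond order of 0.46 for H1-C1. H1-C2 has covered 47% of the way to its product bond order, and H1-C1 has covered 52% of the way to its product bond order. On average the two forming and breaking bonds stand at 50% of their change in bond order. Beside this stands a synchronicity of 0.95 at the transition state. The blind forecast that the transition state would be central holds: this is a central transition state.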